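`CC(C)(C1CCC1)[C:2]#[CH:7].Cl[B:8](Cl)[Cl:1]`

Bonds to make and break here, by label, C2-B8, C7-Cl1 and B8-Cl1: `CC(C)(C1CCC1)[C:2]#[CH:7].Cl[B:8](Cl)[Cl:1]>>CC(C)(C1CCC1)/[C:2](=[CH:7]/[Cl:1])[B:8](Cl)Cl`. As drawn, from left to right, this step is a haloboration of an alkyne, boron and the halogen adding to one side over four centres. Left side, two molecules: the terminal alkyne `[CH:7]#[C:2]C(C)(C)C1CCC1` and boron trichloride, `Cl[B:8](Cl)[Cl:1]`. The alkyne's one substituent is a carbon bearing two methyl groups and a cyclobutyl ring. That carbon is bonded to C2. C7, the other alkyne carbon, carries a hydrogen. In the boron partner, B8 carries three chlorines, and Cl1 is the one to watch. Right side, one molecule: the alkene `CC(C)(/[C:2](=[CH:7]/[Cl:1])[B:8](Cl)Cl)C1CCC1`. C2-B8 is a new bond, joining boron to the inner alkyne carbon. C7-Cl1 is new as well and puts chlorine on the terminal carbon. B8-Cl1 is gone: Cl1 passes from B8 to C7. C2-C7, a triple bond in the alkyne, is a double bond in the product. Product substituents, for the record: C2 bears B8 and the carbon with the two methyl groups; C7 bears Cl1 and its hydrogen; B8 bears two chlorines, a dichloroboryl group. Worth noting from the drawing: Cl1 and B8 stand cis across C2-C7, and Cl1 stands trans to the substituent carbon on C2.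

The comparison is of electronic energies in the gas phase; both levels are run on one set of geometries, from B3LYP-D3(BJ)/def2-SVP; each reaction energy is taken between the separate, relaxed molecules of the two sides. This step's reaction energy is -11.4 kcal/mol at M06-2X/def2-TZVP and -12.8 kcal/mol at ωB97M-V/def2-TZVP; the shift is -1.4 kcal/mol. Over 87 counted steps of this class, the same change of level shifts the reaction energy by -1.3 kcal/mol in the median, by -1.8 kcal/mol to -0.6 kcal/mol in eight of ten; among those counted, this step lies inside that span. With a further step of this class in hand, its reaction energy at M06-2X/def2-TZVP less 1.3 kcal/mol stands for the one at ωB97M-V/def2-TZVP; 0.7 kcal/mol is the margin (how far that span reaches from its median); it is the shift's spread that the margin measures: how near either level comes to the true value is another matter; in this class the margin exceeds half of the median shift (0.7 kcal/mol against 1.3 kcal/mol): eight of ten counted steps shift the same way, by anything from -1.8 kcal/mol to -0.6 kcal/mol, so the rule gives the direction rather than the size. This step by the rule: -11.4 kcal/mol less 1.3 kcal/mol comes to -12.7 kcal/mol; the value computed at ωB97M-V/def2-TZVP is -12.8 kcal/mol, a gap of 0.1 kcal/mol, inside the margin; without the median shift the two values lie 1.4 kcal/mol apart.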